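I start from what is drawn: `CO[c:3]1o[cH:7][cH:1][cH:4]1.c1ccc([N:5]=[O:2])cc1>>CO[C@:3]12O[C@H:7]([CH:1]=[CH:4]1)[O:2][N:5]2c1ccccc1`. C3 carries the methoxy group and sits next to the ring oxygen. C7, on the other side of that oxygen, carries a hydrogen. C4 and C1 are the two ring carbons between them. N5 carries the phenyl group, and O2 is bound to N5 alone. The step drawn here, read from left to right, is a hetero-Diels-Alder reaction of a diene with a heterodienophile. Two bonds form: C3-N5 and C7-O2. C1-C4 rises to a double bond. C3-C4 drops to a single bond, and so does C1-C7. N5-O2 drops to a single bond too. At the transition state the reacting atoms form a ring of six atoms, and its shape is endo, with phenyl as the reference group.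

Now my questions. How high is the barrier of this step? Which energy do I mean by that word? What becomes of the number under another kind of energy, another level, another medium?

I fix my convention now: unless something else is named, an energy here is an electronic energy at ωB97M-V/def2-TZVP on geometries from B3LYP-D3(BJ)/def2-SVP in the gas phase and a barrier is counted from the separated molecules. My starting number is a barrier of 10.7 kcal/mol in electronic energy above the separated molecules at ωB97M-V/def2-TZVP//B3LYP-D3(BJ)/def2-SVP in the gas phase. I take the next kind of energy and write down a barrier of 11.8 kcal/mol in electronic energy with zero-point energy above the separated molecules at ωB97M-V/def2-TZVP//B3LYP-D3(BJ)/def2-SVP in the gas phase.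

The enthalpy of activation is the enthalpy difference between the transition state and the separated reactants: electronic energy plus zero-point, thermal and pressure-volume terms. I note a barrier of 11.1 kcal/mol in enthalpy above the separated molecules at ωB97M-V/def2-TZVP//B3LYP-D3(BJ)/def2-SVP in the gas phase.

I go to the next kind and note a barrier of 25.3 kcal/mol in free energy (harmonic, 1 atm) above the separated molecules at ωB97M-V/def2-TZVP//B3LYP-D3(BJ)/def2-SVP in the gas phase. I treat the low modes after Grimme and reach a barrier of 25.9 kcal/mol in free energy (low modes after Grimme, 1 atm) above the separated molecules at ωB97M-V/def2-TZVP//B3LYP-D3(BJ)/def2-SVP in the gas phase.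

I move the standard state and stay harmonic, which gives a barrier of 23.5 kcal/mol in free energy (harmonic, 1 M) above the separated molecules at ωB97M-V/def2-TZVP//B3LYP-D3(BJ)/def2-SVP in the gas phase. I bring the Grimme treatment back and arrive at a barrier of 24.0 kcal/mol in free energy (low modes after Grimme, 1 M) above the separated molecules at ωB97M-V/def2-TZVP//B3LYP-D3(BJ)/def2-SVP in the gas phase.

Now I keep the geometries and change the method. On the geometries optimised at B3LYP-D3(BJ)/def2-SVP, the saddle point's and those of the minima on both sides, the barrier in electronic energy above the separated molecules in the gas phase comes to 5.4 kcal/mol at B3LYP-D3(BJ)/def2-SVP, 5.4 kcal/mol at B3LYP-D3(BJ)/6-31G(d), 10.0 kcal/mol at M06-2X/6-311+G(d,p), 8.5 kcal/mol at ωB97X-D/def2-SVP and 10.7 kcal/mol at ωB97M-V/def2-TZVP.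

The medium is my last question. At B3LYP-D3(BJ)/def2-SVP, in electronic energy, a conductor-like polarizable continuum model of acetonitrile in place of the gas phase raises the barrier, counted from the separated molecules, by 1.5 kcal/mol. At B3LYP-D3(BJ)/def2-SVP, in electronic energy, a conductor-like polarizable continuum model of toluene in place of the gas phase moves the barrier, counted from the separated molecules, by 0.9 kcal/mol: the two values count as about the same.

I follow the path to its end. The step shows a reaction energy of -7.6 kcal/mol in electronic energy between the minima at the two ends of the path at ωB97M-V/def2-TZVP//B3LYP-D3(BJ)/def2-SVP in the gas phase.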